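Which bonds have to be made and broken when the ring in `CC(C)(C)[C:9]1=[CH:10][CH2:4][S:6](=O)(=O)[CH2:1][CH:2]=[CH:8]1>>CC(C)(C)/[C:9]([CH:10]=[CH2:4])=[CH:8]/[CH:2]=[CH2:1].O=[S:6]=O` gives up its sulfur?

As drawn, from left to right, this step is a cheletropic loss of sulfur dioxide from a 2,7-dihydrothiepine 1,1-dioxide to a hexa-1,3,5-triene whose middle double bond is cis along the chain.

Two bonds break, C4-S6 and C1-S6. Every carbon-carbon link of the chain is already present in the ring, so none has to be made. Each breaking bond joins S6 to a methylene carbon, and S6 carries two oxygens by double bonds in `CC(C)(C)[C:9]1=[CH:10][CH2:4][S:6](=O)(=O)[CH2:1][CH:2]=[CH:8]1`. That seven-membered ring runs S6, C1, C2, C8, C9, C10, C4 and back to S6, with double bonds at C2-C8 and C9-C10 and a single bond at C9-C8. Along the carbons, C4-C10 rises to a double bond, C10-C9 drops to a single bond, C9-C8 rises to a double bond, C8-C2 drops to a single bond, and C2-C1 rises to a double bond. The open chain in `CC(C)(C)/[C:9]([CH:10]=[CH2:4])=[CH:8]/[CH:2]=[CH2:1]` has methylene ends at C1 and C4. S6 leaves with its two oxygens as `O=S=O`. A tert-butyl group stands on C9, two bonds from C4 and three from C1, while C8 and C10 each carry one hydrogen.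

Each barrier stands above the reactant at its lowest located minimum; no structure was relaxed in a solvent model: each such model acts on the gas-phase geometries as they are; barriers are told in electronic energy, at B3LYP-D3(BJ)/def2-SVP. This step has a barrier of 22.1 kcal/mol in the gas phase and one of 22.6 kcal/mol in a conductor-like polarizable continuum model of toluene: a change of +0.5 kcal/mol. Among the steps counted for the class, 137 in all, the shifts centre on a median of +0.6 kcal/mol, with eight of ten inside +0.1 kcal/mol to +0.8 kcal/mol; this step, itself counted, lies within that span. Turning to a further step of this class, add 0.6 kcal/mol to its barrier in the gas phase to estimate the one in the conductor-like model of toluene, in most cases within 0.5 kcal/mol, the span's greatest distance from the median; the margin is as wide as the shift scatters in the class and says nothing of a model's accuracy; more than half of the median shift is margin here (0.5 kcal/mol of 0.6 kcal/mol): the direction carries to a further step, the size much less so. Taking this step as the case, 22.1 kcal/mol plus 0.6 kcal/mol is 22.7 kcal/mol; computed in the conductor-like model of toluene, the barrier is 22.6 kcal/mol, so that 0.1 kcal/mol lies between the two, inside the margin; had nothing been added, 0.5 kcal/mol would lie between the two.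

How often such an estimate holds was counted on some computed cases of the class; for further cases it may hold less often.

With the geometries unchanged, a better level, ωB97M-V/def2-TZVP, gives this step a gas-phase barrier of 39.2 kcal/mol.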